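`O=c1o[cH:6][cH:1][cH:8][cH:2]1.C1CC1[CH:7]=[CH2:3]>>O=C1O[C@@H:6]2[CH:1]=[CH:8][C@H:2]1[C@@H:7](C1CC1)[CH2:3]2`

`O=c1o[cH:6][cH:1][cH:8][cH:2]1.c1cc([CH:7]=[CH2:3])cs1>>O=C1O[C@@H:6]2[CH:1]=[CH:8][C@H:2]1[C@@H:7](c1ccsc1)[CH2:3]2`

As drawn, from left to right, either reaction is a Diels-Alder reaction of a 2-pyrone with an alkene.

Both reactions start from the same pyrone, a lactone ring. In that ring, C6 is bound to the ring oxygen, C2 is bound to the carbonyl carbon, and C1 and C8 link C6 to C2. Each partner is a terminal alkene, with a methylene end C3 double-bonded to C7, and C7 carries one group and one hydrogen. In both reactions, C2-C7 forms between the pyrone and the substituted alkene carbon, and C6-C3 forms between the pyrone and the methylene end; no bond breaks. C7-C3 drops to a single bond, C2-C8 drops to a single bond, C1-C6 drops to a single bond, and C8-C1 rises to a double bond. The one group that is changed stands directly on C7, an atom that gains a bond: the cyclopropyl member carries a cyclopropyl group there, the 3-thienyl member a 3-thienyl group. The cyclopropyl group is a three-membered carbon ring. The 3-thienyl group is a five-membered ring with one sulfur atom, attached through a carbon one atom removed from the sulfur. Each product is a bicyclic lactone, with bridgeheads C6 and C2 linked through the ring oxygen and carbonyl carbon, through C1 and C8, and through C3 and C7.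

Both kinds of energy rest on the geometries computed at B3LYP-D3(BJ)/def2-SVP, and the harmonic frequencies are computed there too; the barriers are given at B3LYP-D3(BJ)/def2-SVP, in the gas phase, all of them; no lower barrier is named where the two lie within 1.0 kcal/mol; the zero of both barriers is the separated molecules; a zero-point-corrected energy holds the electronic energy and the zero-point energy of the harmonic vibrations. The cyclopropyl member comes to a barrier of 16.4 kcal/mol in electronic energy, the 3-thienyl member to one of 14.7 kcal/mol: the two lie 1.7 kcal/mol apart, and the 3-thienyl member has the lower barrier. For the cyclopropyl member the barrier in the zero-point-corrected energy is 17.9 kcal/mol, for the 3-thienyl member it is 16.0 kcal/mol: the two lie 1.9 kcal/mol apart, and the 3-thienyl member has the lower barrier. The barriers move by +1.5 kcal/mol for the cyclopropyl member and by +1.3 kcal/mol for the 3-thienyl member between electronic energy and the zero-point-corrected energy; the 3-thienyl member's barrier less the cyclopropyl member's makes a gap of -1.7 kcal/mol before the change and of -1.9 kcal/mol after, a move of 0.2 kcal/mol. With 178 pairs of 125 reactions of this class counted, barriers move by 1.5 kcal/mol in the median, gaps by 0.1 kcal/mol, each taken without its sign; in eight of ten pairs the gap moves by 0.2 kcal/mol at most; 128 of the pairs have a gap that is called in electronic energy: in the zero-point-corrected energy the order is kept in 126 of these, turned round in none and too close to call in 2; this pair is one of those counted. Turning to a further pair of the class, the gap in electronic energy carries over to the zero-point-corrected energy as it is, within 0.2 kcal/mol in eight cases of ten; the barriers themselves move at least twice as far: 1.5 kcal/mol in the median against 0.1 kcal/mol; none of these numbers says how accurate the harmonic treatment is. With 0.2 kcal/mol, the move of this pair's gap lies within the allowance of 0.2 kcal/mol; the 3-thienyl member has the lower barrier in electronic energy and in the zero-point-corrected energy alike: the order holds.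

How often such an estimate holds was counted on some computed cases of the class; for further cases it may hold less often.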